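`CC[NH+:8]([O-:1])[CH2:3]C`

The two bonds to look at are C3-O1 and C3-N8, in this reaction: `CC[NH+:8]([O-:1])[CH2:3]C>>CC[NH:8][O:1][CH2:3]C`. The steps classed with this one are steps that start from one molecule, taken from a public data set and computed anew; they share one pattern of bonds with it: a carbon-oxygen bond forms and a carbon-nitrogen bond breaks. The class takes in which changing bonds share an atom and leaves out all else in a structure; in size the members go up to 10 non-hydrogen atoms.

The reactant is one neutral molecule built around N8. As drawn, N8 carries four substituents: an ethyl group, a second ethyl group whose methylene carbon is C3, a hydrogen, and O1. N8 bears a formal positive charge. O1 is bonded to N8 alone and bears a formal negative charge, and it has no hydrogen of its own. The two formal charges therefore sit on neighbouring atoms. C3 is a methylene carbon, bonded to N8, to a methyl group and to two hydrogens. The two changing bonds share C3, which is the one carbon that changes its partner: C3-N8 breaks and C3-O1 forms in the same step. The product has C3-O1 as its new bond. O1 now bears an ethyl group and no formal charge, and N8 bears one ethyl group, a hydrogen and no formal charge.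

Both barriers count from the minimum at the reactant end of the path, at B3LYP-D3(BJ)/def2-SVP in the gas phase, with geometries and harmonic frequencies of that level; in this class one molecule passes through the saddle point. No vibration is ever at rest; what all of them keep at absolute zero is the zero-point energy, and its change enters the barrier. This step's barrier is 62.4 kcal/mol in electronic energy and 60.1 kcal/mol with zero-point energy: a correction of -2.3 kcal/mol. Among 137 steps of this class the correction runs from -2.7 kcal/mol to -0.9 kcal/mol in four cases of five, with -2.1 kcal/mol as its median; the step told here lies inside that range. With only the electronic barrier of a further step in hand: take off 2.1 kcal/mol, keep 1.2 kcal/mol as margin; at least four of five counted steps lay inside. Checked on this step itself: 60.3 kcal/mol from the rule, 60.1 kcal/mol from the calculation, a distance of 0.2 kcal/mol, inside the margin.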